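Notes on this one, straight from the drawing `COC[C@@:4]1(C)[O:7][O:9][O:1][CH2:5]1>>[O:1]=[CH2:5].COC/[C:4](C)=[O+:7]\[O-:9]`: C4 carries a methyl group and a methoxymethyl group, and C5 is a ring methylene with two hydrogens. The step drawn here, read from left to right, is a cycloreversion of a primary ozonide to a carbonyl oxide and a carbonyl compound. The left side is one molecule, with a ring of five atoms: two carbons and three oxygens in an unbroken chain. In that ring C4 is bonded to C5 and O7, O7 to O9, O9 to O1, and O1 to C5. The right side is two molecules. One is formaldehyde, `[CH2:5]=[O:1]`, made of O1 and C5. The other is the carbonyl oxide `COC/[C:4](C)=[O+:7]\[O-:9]`, with the chain C4, O7, O9, a positive formal charge on O7 and a negative one on O9. O9 is drawn on the same side of its double bond as the methoxymethyl group. C4-C5 breaks and O9-O1 breaks. No new pair of atoms becomes bonded. C4-O7 rises to a double bond, and O1-C5 rises to a double bond. Only the level of the energy changes: the geometries are those of B3LYP-D3(BJ)/def2-SVP; the energies are electronic, in the gas phase; by reaction energy is meant the difference between the separate, relaxed molecules of the two sides. For this step the calculation gives a reaction energy of 0.0 kcal/mol at B3LYP-D3(BJ)/def2-SVP and of -4.9 kcal/mol at B3LYP-D3(BJ)/def2-TZVP; that is a shift of -4.9 kcal/mol. In this class, with 31 steps counted, the shift has a median of -5.3 kcal/mol, eight of ten from -6.1 kcal/mol to -4.4 kcal/mol; this step is among those counted and lies inside that span. With a further step of this class in hand, the reaction energy at B3LYP-D3(BJ)/def2-TZVP is estimated as the one at B3LYP-D3(BJ)/def2-SVP less 5.3 kcal/mol; the margin is 0.9 kcal/mol (how far the span above reaches from its median); the margin tells how well the one level can stand in for the other in this class, not how accurate either is. On this step: 0.0 kcal/mol less 5.3 kcal/mol gives -5.3 kcal/mol, where B3LYP-D3(BJ)/def2-TZVP gives -4.9 kcal/mol, 0.4 kcal/mol away, inside the margin. With the geometries unchanged, a better level, ωB97M-V/def2-TZVP, gives this step a reaction energy of +2.9 kcal/mol. Whether the step is uphill or downhill therefore depends on the level.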